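The rings of compound P, `c1ccc(C)cc1C#C[C@@]1(O)C[CH2:2][N:7]([C:5]2(CCC2)C1)[C:4](=[O:6])[O:3][CH3:1]`, are a piperidine and a cyclobutane sharing the spiro carbon C5, with a methylbenzene ring held out on an alkyne from the ring carbon opposite N7, which also bears the hydroxyl. Compound Q, `n12ccc(nc1nc(-c1ccc(F)cc1)c2)N1C[CH2:12][N:14]([C:11]([O:8][CH3:13])=[O:9])[CH2:10]CC1`, joins a fluorophenyl ring to a fused imidazole and pyrimidine pair, and the pyrimidine part holds a homopiperazine ring through the ring nitrogen away from N14.

Each shows a turn about the bond from carbon to nitrogen in a carbamate. What the drawings share is the group itself: a methyl carbamate on a ring nitrogen, with C4-O6 and C11-O9 as the carbonyls and O3 and O8 carrying the methyl groups. The neural network potential OrbMol v2 gave both geometries and energies. The flanks are where the drawings part: N7 sits between C2, a ring methylene, and C5, the fully substituted spiro carbon, while N14 sits between C10 and C12, both ring methylenes, with C12 on the ethylene bridge to the far nitrogen and C10 on the propylene bridge. These molecules differ in more than the groups beside the axis. Beyond the carbamate, compound P carries a drawn stereocentre at the hydroxyl carbon, and compound Q carries its aromatic pair on the far nitrogen.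

The scale is gas-phase electronic energy, from the starting form. Turning the carbamate on the piperidine takes a barrier of 12.0 kcal/mol for compound P. Each barrier comes from one starting conformer only. Take the carbonyl as your reference plane and follow the ring carbons on the nitrogen as they go round it. C2 and C5 of compound P trade places: C2 is on the side of O6 at the outset, C5 at the finish. At the top the torsion O6-C4-N7-C2 of compound P comes to 69°; it is about 20° at the outset and about 155° at the finish. At the top C2 and C5 of compound P straddle the carbonyl plane and lean toward O6. At the top C4-N7 of compound P comes to 1.42 Å; it is 1.37 Å at the outset and 1.37 Å at the finish. The angle sum at N7 of compound P moves from 349° through about 340° at the top to 351°. The second minimum of compound P sits 2.7 kcal/mol above the first. That leaves a barrier of 9.3 kcal/mol for the way back of compound P. On the far side of the carbamate, watch the methoxy end, O3 and its methyl C1. C4-O3 of compound P goes from 1.35 Å at the outset to 1.34 Å at the top and to 1.35 Å at the finish. At the outset the departure from flat about O3-C4 of compound P is about 5°, at the top about 0°, at the finish about 0°.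

Now the homopiperazine, where the turn takes an 18.2 kcal/mol barrier for compound Q. Follow the ring methylenes on N14 here. At the outset C12 of compound Q stands on the side of O9, and at the finish C10 does. The torsion O9-C11-N14-C12 of compound Q goes from about -10° at the outset to -64° at the top and to about 170° at the finish. At the top both groups on N14 of compound Q lean toward O9, one on each face of the carbonyl plane. C11-N14 of compound Q is 1.36 Å at the outset, 1.42 Å at the top and 1.36 Å at the finish. At the top the total of the bond angles around N14 of compound Q comes to about 335°; it is 355° at the outset and 356° at the finish. The step of compound Q ends 1.6 kcal/mol above its start. Then comes 16.6 kcal/mol for the reverse step of compound Q. One way over the top was computed per molecule, and others may exist. C11-O8 of compound Q goes from 1.35 Å at the outset to 1.33 Å at the top and to 1.36 Å at the finish. The potential was trained to match ωB97M-V/def2-TZVPD. The departure from flat about O8-C11 of compound Q is about 0° at all three points. The barrier of compound Q is 6.2 kcal/mol higher than that of compound P.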